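`CC[CH:9]1[CH:8]=[CH:5][CH:7]=[CH:3]1>>CC[C:9]1=[CH:8][CH:5]=[CH:7][CH2:3]1`

`COC(=O)[CH:9]1[CH:8]=[CH:5][CH:7]=[CH:3]1>>COC(=O)[C:9]1=[CH:8][CH:5]=[CH:7][CH2:3]1`

Read from left to right, both reactions drawn here are of one class: each is a [1,5]-sigmatropic hydrogen shift.

The single change between the two structures is the group on C9: an ethyl group in the ethyl member and a methoxycarbonyl group in the methoxycarbonyl member. Each reactant is a cyclopentadiene, a five-membered carbon ring in which C9 carries that group and the hydrogen H9, with double bonds between C8 and C5 and between C7 and C3. The varied group therefore stands directly on a reacting atom, the carbon that gives up H9. In both reactions the H9-C9 bond breaks and the H9-C3 bond forms, which carries H9 to C3, the ring neighbour of C9. C9-C8 rises to a double bond, as does C5-C7, while C8-C5 and C7-C3 each drop to a single bond. Each product is again a cyclopentadiene, with its group on the doubly bonded C9 and with C3 as the ring methylene carbon.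

The energies at both levels rest on the geometries optimised at B3LYP-D3(BJ)/def2-SVP; for either member a barrier is the height above the reactant at its lowest located minimum; two barriers that lie 1.0 kcal/mol or less apart count as too close to call; the kind of energy and the medium stay the same throughout: electronic energy, in the gas phase.

At M06-2X/def2-TZVP one finds a barrier of 23.5 kcal/mol for the ethyl member and of 21.1 kcal/mol for the methoxycarbonyl member; the methoxycarbonyl member's is the lower by 2.4 kcal/mol.

At ωB97M-V/def2-TZVP the calculation gives 24.7 kcal/mol for the ethyl member and 22.5 kcal/mol for the methoxycarbonyl member; the methoxycarbonyl member's is the lower by 2.2 kcal/mol.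

The change from M06-2X/def2-TZVP to ωB97M-V/def2-TZVP moves the ethyl member's barrier by +1.2 kcal/mol and the methoxycarbonyl member's by +1.4 kcal/mol; the methoxycarbonyl member's barrier less the ethyl member's makes a gap of -2.4 kcal/mol before the change and of -2.2 kcal/mol after, a move of 0.2 kcal/mol.

For the 243 pairs counted in this class, which 139 reactions make up, a gap moves by 0.2 kcal/mol in the median where a barrier moves by 0.2 kcal/mol (sizes alone), and by 0.5 kcal/mol or less in eight pairs of ten; of the 111 pairs with a called gap at M06-2X/def2-TZVP the order is the same at ωB97M-V/def2-TZVP for 102, the other way round for none and too close to call for 9; this pair is among those counted.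

For a further pair of this class, the gap at M06-2X/def2-TZVP carries over to ωB97M-V/def2-TZVP as it is, within 0.5 kcal/mol in eight cases of ten; a barrier by itself moves by 0.2 kcal/mol in the median, no further than a gap (0.2 kcal/mol); the 0.5 kcal/mol comes from the spread of the gaps' moves and says nothing of the error of either level.

Here the gap moves by 0.2 kcal/mol, which is within the allowance of 0.5 kcal/mol; and the order stands: the lower barrier is the methoxycarbonyl member's at M06-2X/def2-TZVP and at ωB97M-V/def2-TZVP.

How often such an estimate holds was counted on some computed cases of the class; for further cases it may hold less often.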